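Question: how high is the barrier of the rearrangement `FC(F)(F)[C:1]([O:2][CH2:3][CH:7]=[CH2:5])=[CH2:9]>>FC(F)(F)[C:1](=[O:2])[CH2:9][CH2:5][CH:7]=[CH2:3]`, and what does that number depend on?

As drawn, C1 carries the trifluoromethyl group, the ether oxygen O2 and the methylene end C9. O2 is joined to the methylene C3, which continues through C7 to the methylene end C5. C9-C5 forms and O2-C3 breaks. C1-O2 rises to a double bond and C3-C7 rises to a double bond. C9-C1 drops to a single bond and C7-C5 drops to a single bond. The six reacting atoms form a ring at the transition state, a chair.

The forecaster reasoned that the trifluoromethyl group on C1 would steady negative character developing at C9. It thought that this would make the breaking carbon-oxygen bond easier to open, and that the barrier should lie under that of an allyl vinyl ether without the group. The forecaster expected the hydrogen-only ends of the array to add nothing to the climb. For the reaction energy, the forecaster argued that trading a carbon-carbon double bond for a carbonyl should release energy. It thought the trifluoromethyl group would weaken the new carbonyl slightly, but that the ketone should still lie below the enol ether.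

A convention is needed for the energies: what follows is electronic energy at ωB97M-V/def2-TZVP on geometries from B3LYP-D3(BJ)/def2-SVP in the gas phase wherever nothing else is named, with each barrier counted from the reactant at its lowest located minimum. For the chair saddle point the calculation gives a 29.2 kcal/mol barrier in electronic energy above the reactant at its lowest located minimum at ωB97M-V/def2-TZVP//B3LYP-D3(BJ)/def2-SVP in the gas phase. On the height of the climb, the blind forecast of 27.0 kcal/mol for the barrier in electronic energy above the reactant at its lowest located minimum at ωB97M-V/def2-TZVP//B3LYP-D3(BJ)/def2-SVP in the gas phase came out 2.2 kcal/mol too low. For the step as a whole the calculation gives a reaction energy of -17.0 kcal/mol in electronic energy between the separate, relaxed molecules of the two sides at ωB97M-V/def2-TZVP//B3LYP-D3(BJ)/def2-SVP in the gas phase. On that count, the blind forecast of -18.0 kcal/mol for the reaction energy in electronic energy between the separate, relaxed molecules of the two sides at ωB97M-V/def2-TZVP//B3LYP-D3(BJ)/def2-SVP in the gas phase came out 1.0 kcal/mol too low, which counts as a hit.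

Next, the starting point of the count. Taken from the other starting point, the calculation gives a 25.9 kcal/mol barrier in electronic energy above the minimum at the reactant end of the path at ωB97M-V/def2-TZVP//B3LYP-D3(BJ)/def2-SVP in the gas phase.

Then the level of theory, with the geometry kept as it is: the same saddle point gives a barrier in electronic energy above the reactant at its lowest located minimum in the gas phase of 23.1 kcal/mol at B3LYP-D3(BJ)/def2-SVP, 23.1 kcal/mol at B3LYP-D3(BJ)/def2-TZVP, 26.0 kcal/mol at PBE0-D3(BJ)/def2-TZVP, 29.6 kcal/mol at ωB97M-V/def2-SVP and 29.2 kcal/mol at ωB97M-V/def2-TZVP. Against the geometry's own level, going from B3LYP-D3(BJ)/def2-SVP to B3LYP-D3(BJ)/def2-TZVP//B3LYP-D3(BJ)/def2-SVP, in electronic energy in the gas phase, moves the barrier by 0.0 kcal/mol, which counts as about the same. With another functional, going from B3LYP-D3(BJ)/def2-SVP to PBE0-D3(BJ)/def2-TZVP//B3LYP-D3(BJ)/def2-SVP, in electronic energy in the gas phase, raises the barrier by 2.8 kcal/mol. With the third functional, going from B3LYP-D3(BJ)/def2-SVP to ωB97M-V/def2-SVP//B3LYP-D3(BJ)/def2-SVP, in electronic energy in the gas phase, raises the barrier by 6.5 kcal/mol.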